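Bonds to make in `CC(=O)[C:1]([CH:7]=[CH2:4])=[CH2:9].c1cc(C[CH:8]=[O:5])co1>>CC(=O)[C:1]1=[CH:7][CH2:4][O:5][C@H:8](Cc2ccoc2)[CH2:9]1`: C9-C8 and C4-O5. Reading across the two sides, C8-O5 drops to a single bond, as do C9-C1 and C7-C4, while C1-C7 rises to a double bond. The drawn product has a six-membered ring running C1, C7, C4, O5, C8, C9, with the acetyl group on C1 and the furan ring tied to C8 through a methylene group.

As drawn, from left to right, this step is a hetero-Diels-Alder reaction of a diene with a heterodienophile.

The saddle point and the minima on both sides were optimised at B3LYP-D3(BJ)/def2-SVP; every other level in these notes is a single point on those structures. At the saddle point the reacting atoms form a ring of six atoms, and the shape is exo. Open questions for later me: how high does this saddle point stand above the two separated molecules, how much energy does the whole step release, and how far do those two numbers differ from level to level?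

What follows is electronic energy at B3LYP-D3(BJ)/def2-SVP in the gas phase, with each barrier counted from the separated molecules, wherever nothing else is named. The calculation gives a barrier of 16.7 kcal/mol at B3LYP-D3(BJ)/def2-SVP in the gas phase, in electronic energy, above the separated molecules. For the whole step there is a reaction energy of -32.5 kcal/mol at B3LYP-D3(BJ)/def2-SVP in the gas phase, in electronic energy, between the separate, relaxed molecules of the two sides.

Basis sets come next, one after the other. The opening single point brings a barrier of 15.5 kcal/mol at B3LYP-D3(BJ)/6-31G(d)//B3LYP-D3(BJ)/def2-SVP in the gas phase, in electronic energy, above the separated molecules. Its partner for the whole step is a reaction energy of -32.6 kcal/mol at B3LYP-D3(BJ)/6-31G(d)//B3LYP-D3(BJ)/def2-SVP in the gas phase, in electronic energy, between the separate, relaxed molecules of the two sides. Written as a shift, going from B3LYP-D3(BJ)/def2-SVP to B3LYP-D3(BJ)/6-31G(d)//B3LYP-D3(BJ)/def2-SVP, in electronic energy in the gas phase, lowers the barrier, counted from the separated molecules, by 1.2 kcal/mol.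

Now the second basis set. This single point brings a barrier of 19.8 kcal/mol at B3LYP-D3(BJ)/def2-TZVP//B3LYP-D3(BJ)/def2-SVP in the gas phase, in electronic energy, above the separated molecules. The two sides of the step stand at a reaction energy of -26.3 kcal/mol at B3LYP-D3(BJ)/def2-TZVP//B3LYP-D3(BJ)/def2-SVP in the gas phase, in electronic energy, between the separate, relaxed molecules of the two sides. As a shift, going from B3LYP-D3(BJ)/def2-SVP to B3LYP-D3(BJ)/def2-TZVP//B3LYP-D3(BJ)/def2-SVP, in electronic energy in the gas phase, raises the barrier, counted from the separated molecules, by 3.1 kcal/mol.

Other functionals now, one at a time. The next entry in my notes is a barrier of 16.8 kcal/mol at PBE0-D3(BJ)/def2-TZVP//B3LYP-D3(BJ)/def2-SVP in the gas phase, in electronic energy, above the separated molecules. Beside it goes a reaction energy of -36.5 kcal/mol at PBE0-D3(BJ)/def2-TZVP//B3LYP-D3(BJ)/def2-SVP in the gas phase, in electronic energy, between the separate, relaxed molecules of the two sides. For the shift, going from B3LYP-D3(BJ)/def2-SVP to PBE0-D3(BJ)/def2-TZVP//B3LYP-D3(BJ)/def2-SVP, in electronic energy in the gas phase, moves the barrier, counted from the separated molecules, by 0.1 kcal/mol: the two values count as about the same.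

Two levels remain. One of them assigns this saddle point a barrier of 22.1 kcal/mol at ωB97M-V/def2-TZVP//B3LYP-D3(BJ)/def2-SVP in the gas phase, in electronic energy, above the separated molecules. The whole step there comes with a reaction energy of -33.1 kcal/mol at ωB97M-V/def2-TZVP//B3LYP-D3(BJ)/def2-SVP in the gas phase, in electronic energy, between the separate, relaxed molecules of the two sides. Its shift: going from B3LYP-D3(BJ)/def2-SVP to ωB97M-V/def2-TZVP//B3LYP-D3(BJ)/def2-SVP, in electronic energy in the gas phase, raises the barrier, counted from the separated molecules, by 5.4 kcal/mol.

The last single point returns to the basis set of the optimisation, and it assigns a barrier of 19.9 kcal/mol at ωB97X-D/def2-SVP//B3LYP-D3(BJ)/def2-SVP in the gas phase, in electronic energy, above the separated molecules. For the whole step it has a reaction energy of -38.2 kcal/mol at ωB97X-D/def2-SVP//B3LYP-D3(BJ)/def2-SVP in the gas phase, in electronic energy, between the separate, relaxed molecules of the two sides. To close the entry, going from B3LYP-D3(BJ)/def2-SVP to ωB97X-D/def2-SVP//B3LYP-D3(BJ)/def2-SVP, in electronic energy in the gas phase, raises the barrier, counted from the separated molecules, by 3.2 kcal/mol.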